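`C[CH:5]=[N+:7]=[N-:1].C/[CH:9]=[N:4]/C`

A methyl group and a hydrogen sit on C5, the carbon end of the diazo compound `C[CH:5]=[N+:7]=[N-:1]`, and the same pair sits on C9, the carbon of the imine `C/[CH:9]=[N:4]/C`; N4, the nitrogen of the imine, carries a methyl group of its own. The reaction as drawn is `C[CH:5]=[N+:7]=[N-:1].C/[CH:9]=[N:4]/C>>C[C@@H:5]1[N:7]=[N:1][N:4](C)[C@@H:9]1C`. The step drawn here, read from left to right, is a 1,3-dipolar cycloaddition of a diazo compound to an imine.

Nothing else stands near the reacting atoms: neither molecule has a ring, a further heteroatom or a conjugated group. The diazo compound holds a chain of three atoms, C5, N7 and N1, joined by two double bonds as drawn, with a formal plus charge on the central N7 and a formal minus charge on the terminal N1. The imine offers one double bond, C9-N4, between its carbon and its nitrogen. The two ends of the chain meet the two ends of that double bond, carbon to carbon and nitrogen to nitrogen. Two bonds form in this step: C5-C9 is a new carbon-carbon bond, and N1-N4 is a new nitrogen-nitrogen bond. C5-N7 drops to a single bond, and C9-N4 drops to a single bond.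

The product `C[C@@H:5]1[N:7]=[N:1][N:4](C)[C@@H:9]1C` has a new five-membered ring and no formal charges. C5 and C9 are now ring carbons, each still with its methyl group and hydrogen, and each a stereocentre. N4 is a ring nitrogen that keeps its methyl group, and N7 and N1 stand in the ring joined by a double bond.

Electronic energies in the gas phase, barriers from the separated molecules; both levels on geometries from B3LYP-D3(BJ)/def2-SVP. This step's barrier is 16.5 kcal/mol at B3LYP-D3(BJ)/def2-SVP and 18.9 kcal/mol at B3LYP-D3(BJ)/def2-TZVP: it moves by +2.4 kcal/mol. In its class, 54 steps computed alike, the same change comes to +3.3 kcal/mol in the median and to between +2.3 kcal/mol and +4.9 kcal/mol in eight of ten: this step lies inside that span. In eight of ten or more of these steps the class's median, added to the barrier at B3LYP-D3(BJ)/def2-SVP, gave the barrier at B3LYP-D3(BJ)/def2-TZVP to within 1.6 kcal/mol: on a next step of the class computed alike allow for that much. For this step the sum is 19.8 kcal/mol and the barrier at B3LYP-D3(BJ)/def2-TZVP 18.9 kcal/mol: 0.9 kcal/mol apart, within the allowance; taken as it is, the barrier at B3LYP-D3(BJ)/def2-SVP misses that at B3LYP-D3(BJ)/def2-TZVP by 2.4 kcal/mol; this step is one of the 54 steps counted.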